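`CC(=O)/[CH:1]=[N+:8](/C)[O-:2].C[C:9]#[C:3]C(F)(F)F`

Two bonds have to be made: C1-C3 forms and O2-C9 forms. C1 and O2 are the two ends of the carbon-nitrogen-oxygen unit of `CC(=O)/[CH:1]=[N+:8](/C)[O-:2]`, with N8 between them; C3 and C9 are the two alkyne carbons of `C[C:9]#[C:3]C(F)(F)F`, where C3 bears the trifluoromethyl group and C9 a methyl group. The product `CC(=O)[C@@H:1]1[N:8](C)[O:2][C:9](C)=[C:3]1C(F)(F)F` holds these five atoms in one ring.

How high is the saddle point of this ring closure, and what does the answer depend on? A convention is needed before any value: the level is ωB97M-V/def2-TZVP//B3LYP-D3(BJ)/def2-SVP in the gas phase and the energies are given in electronic energy, unless something else is named; a barrier is counted from the complex of the two partners.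

In that convention the calculation finds a barrier in electronic energy above the complex of the two partners at ωB97M-V/def2-TZVP//B3LYP-D3(BJ)/def2-SVP in the gas phase that comes to 16.6 kcal/mol.

What comes with the kind of energy? Zero-point energy is the vibrational energy that a molecule keeps even in its lowest vibrational state. With it included, the same saddle point has a barrier in electronic energy with zero-point energy above the complex of the two partners at ωB97M-V/def2-TZVP//B3LYP-D3(BJ)/def2-SVP in the gas phase that comes to 16.7 kcal/mol.

What does the thermal part bring? The next kind yields a barrier in enthalpy above the complex of the two partners at ωB97M-V/def2-TZVP//B3LYP-D3(BJ)/def2-SVP in the gas phase that comes to 15.7 kcal/mol.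

And the free energy? In the harmonic treatment the step shows a barrier in free energy (harmonic, 1 atm) above the complex of the two partners at ωB97M-V/def2-TZVP//B3LYP-D3(BJ)/def2-SVP in the gas phase that comes to 19.1 kcal/mol. Handling the low modes in the other way leaves a barrier in free energy (low modes after Grimme, 1 atm) above the complex of the two partners at ωB97M-V/def2-TZVP//B3LYP-D3(BJ)/def2-SVP in the gas phase that comes to 18.0 kcal/mol.

Does the standard state matter here? For the other standard state the computed value is a barrier in free energy (low modes after Grimme, 1 M) above the complex of the two partners at ωB97M-V/def2-TZVP//B3LYP-D3(BJ)/def2-SVP in the gas phase that comes to 18.0 kcal/mol.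

What do other levels say about the same geometries? Side by side, with the saddle point and the minima on both sides kept as optimised at B3LYP-D3(BJ)/def2-SVP, the barrier in electronic energy above the complex of the two partners in the gas phase comes to 15.2 kcal/mol at B3LYP-D3(BJ)/def2-SVP, 18.0 kcal/mol at ωB97X-D/6-311+G(d,p), 16.6 kcal/mol at ωB97X-D/def2-SVP, 19.2 kcal/mol at ωB97X-D/def2-TZVP and 16.6 kcal/mol at ωB97M-V/def2-TZVP.

How does each stand against the level of the geometry itself? For one basis, in electronic energy in the gas phase, the change from B3LYP-D3(BJ)/def2-SVP to ωB97X-D/def2-SVP//B3LYP-D3(BJ)/def2-SVP raises the barrier, counted from the complex of the two partners, by 1.5 kcal/mol. For the next, in electronic energy in the gas phase, the change from B3LYP-D3(BJ)/def2-SVP to ωB97X-D/6-311+G(d,p)//B3LYP-D3(BJ)/def2-SVP raises the barrier, counted from the complex of the two partners, by 2.8 kcal/mol. For the third, in electronic energy in the gas phase, the change from B3LYP-D3(BJ)/def2-SVP to ωB97X-D/def2-TZVP//B3LYP-D3(BJ)/def2-SVP raises the barrier, counted from the complex of the two partners, by 4.0 kcal/mol.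

What does a surrounding medium do to the barrier? For toluene, going from the gas phase to a conductor-like polarizable continuum model of toluene at B3LYP-D3(BJ)/def2-SVP, in electronic energy, moves the barrier, counted from the complex of the two partners, by 0.3 kcal/mol, which counts as about the same, and going from the gas phase to the SMD (solvation model based on density) continuum model of toluene at B3LYP-D3(BJ)/def2-SVP, in electronic energy, moves the barrier, counted from the complex of the two partners, by 0.5 kcal/mol, which counts as about the same. For acetonitrile, going from the gas phase to a conductor-like polarizable continuum model of acetonitrile at B3LYP-D3(BJ)/def2-SVP, in electronic energy, moves the barrier, counted from the complex of the two partners, by 0.5 kcal/mol, which counts as about the same, and going from the gas phase to the SMD (solvation model based on density) continuum model of acetonitrile at B3LYP-D3(BJ)/def2-SVP, in electronic energy, moves the barrier, counted from the complex of the two partners, by 0.6 kcal/mol, which counts as about the same.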